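Notes to self on `CC(C)[C:4]([N:6](C)[CH2:1][CH:8]=[CH2:7])=[CH2:9]>>CC(C)/[C:4](=[N:6]/C)[CH2:9][CH2:7][CH:8]=[CH2:1]`. Start with what sits on the reacting atoms. C4 carries an isopropyl group and the methylene end C9. N6 carries a methyl group and the allyl chain that runs through C1 and C8 to C7. In the drawn structures C9-C7 forms and N6-C1 breaks. C4-N6 rises to a double bond and C1-C8 rises to a double bond. C9-C4 drops to a single bond, and C8-C7 drops to a single bond. At the transition state the reacting atoms form a ring of six atoms, a chair.

What would one expect from the structures alone? The forecaster reasoned that the lone pair on nitrogen would make C9 ready to attack C7. It reasoned that the bond being broken should be weaker than a carbon-carbon bond, so the barrier was expected to lie below that of an all-carbon analogue. For the reaction energy, the forecaster argued that the new single bond should be stronger than the one given up. It thought that the new double bond to nitrogen would also be the stronger one, and it expected a clearly exothermic step.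

Now the energies, and the convention comes with them: what follows is electronic energy at ωB97M-V/def2-TZVP on geometries from B3LYP-D3(BJ)/def2-SVP in the gas phase wherever nothing else is named, with each barrier counted from the reactant at its lowest located minimum. The chair saddle point has a barrier in electronic energy above the reactant at its lowest located minimum at ωB97M-V/def2-TZVP//B3LYP-D3(BJ)/def2-SVP in the gas phase that comes to 38.4 kcal/mol. The blind forecast of 26.0 kcal/mol for the barrier in electronic energy above the reactant at its lowest located minimum at ωB97M-V/def2-TZVP//B3LYP-D3(BJ)/def2-SVP in the gas phase was 12.4 kcal/mol too low. On the energy of the product side, the blind forecast of -17.0 kcal/mol for the reaction energy in electronic energy between the separate, relaxed molecules of the two sides at ωB97M-V/def2-TZVP//B3LYP-D3(BJ)/def2-SVP in the gas phase was 8.3 kcal/mol too low.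

Now the kinds of energy. With zero-point energy, going from electronic energy to electronic energy with zero-point energy at B3LYP-D3(BJ)/def2-SVP in the gas phase lowers the barrier, counted from the reactant at its lowest located minimum, by 1.3 kcal/mol. For the enthalpy, going from electronic energy to enthalpy at B3LYP-D3(BJ)/def2-SVP in the gas phase lowers the barrier, counted from the reactant at its lowest located minimum, by 1.8 kcal/mol. The harmonic free energy leaves a barrier in free energy (harmonic, 1 atm) above the reactant at its lowest located minimum at ωB97M-V/def2-TZVP//B3LYP-D3(BJ)/def2-SVP in the gas phase that comes to 38.0 kcal/mol. Treating the low modes after Grimme leads to a barrier in free energy (low modes after Grimme, 1 atm) above the reactant at its lowest located minimum at ωB97M-V/def2-TZVP//B3LYP-D3(BJ)/def2-SVP in the gas phase that comes to 37.8 kcal/mol. The standard state of a free energy for dissolved species is a fixed reference concentration of one mole per litre in place of a reference pressure. At that standard state I note a barrier in free energy (low modes after Grimme, 1 M) above the reactant at its lowest located minimum at ωB97M-V/def2-TZVP//B3LYP-D3(BJ)/def2-SVP in the gas phase that comes to 37.8 kcal/mol.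

Finally the starting point of the count. Counting from the end of the path itself, the calculation finds a barrier in electronic energy above the minimum at the reactant end of the path at ωB97M-V/def2-TZVP//B3LYP-D3(BJ)/def2-SVP in the gas phase that comes to 38.4 kcal/mol.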